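`[OH:1][CH3:3].C=[CH:7][O:4]O`

Notes to self on a pair of transfer hydrogenolysis steps. The bonds that have to be made and broken: H3-C7 forms, H1-O4 forms, C3-H3 breaks, O1-H1 breaks, C7-O4 breaks. C3-O1 rises to a double bond. The reacting atoms form a ring of six atoms at the transition state. The hydrogen member is `[OH:1][CH3:3].C=[CH:7][O:4]O>>[O:1]=[CH2:3].O[OH:4].C=[CH2:7]`. The methyl member is `[OH:1][CH3:3].C=[C:7](C)[O:4]O>>[O:1]=[CH2:3].O[OH:4].C=[CH:7]C`.

What changes: the group on C7, hydrogen in one member and methyl in the other. C7 is itself a reacting atom. It takes up H3 and gives up O4. Methanol `CO` is the same in both members, and formaldehyde and hydrogen peroxide come out on the product side of both.

Questions before any number. What does the methyl group on C7 do to the barrier? How far have the two bonds at C7 changed at each saddle point? What about the bonds that do not touch C7? Where does the reaction energy stand in each member?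

Convention for what comes next: energies are given in electronic energy at B3LYP-D3/TZVP in the gas phase, unless something else is named, and a barrier is counted from the separate reactants, each as the data set optimised it on its own. The energies are the RGD1 data set's own, at B3LYP-D3/TZVP; the set assigned each saddle point to its reaction with a trained classifier and reports no path followed from any of them at a DFT level; bond orders and charges are ours, at B3LYP-D3(BJ)/def2-SVP on the data set's geometries.

On the barrier, the computed result is that going from the hydrogen member to the methyl member lowers the barrier in electronic energy at B3LYP-D3/TZVP in the gas phase (above the separate reactants, each as the data set optimised it on its own) by 1.5 kcal/mol, from 68.6 kcal/mol to 67.1 kcal/mol.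

Now the two saddle points, bond by bond. A note on the measure: by bond order is meant the Wiberg bond order in the IAO basis, at B3LYP-D3(BJ)/def2-SVP on the data set's geometries.

The substituent stands on C7. The bond to ask about here is C7-O4, the one that breaks at that carbon: the share of its change in bond order that C7-O4 has made at the transition state of the hydrogen member, 56%, is smaller than that at the transition state of the methyl member, 63%.

Next the new bond at the same carbon, H3-C7: the share of its change in bond order that H3-C7 has made at the transition state of the hydrogen member, 61%, is larger than that at the transition state of the methyl member, 52%.

H3 comes from C3. For the C3-H3 bond the calculation finds that the share of its change in bond order that C3-H3 has made at the transition state of the methyl member, 53%, is smaller than that at the transition state of the hydrogen member, 62%.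

That leaves the H1 side of the ring, O1-H1 and H1-O4, plus the overall measures: the two members are about the same in the mean share of their change in bond order that the several forming and breaking bonds have made, the share of its change in bond order that H1-O4 has made, the share of its change in bond order that O1-H1 has made and the synchronicity, all at the transition state.

Within the hydrogen member: at the transition state of the hydrogen member, O1-H1 and H1-O4 are about equally far along, and at the transition state of the hydrogen member, C7-O4 is further along than H1-O4. For the carbon-bound hydrogen in that member, at the transition state of the hydrogen member, H1-O4 is less advanced than H3-C7, and C3-H3 is further along than O1-H1 at the transition state of the hydrogen member.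

Within the methyl member: at the transition state of the methyl member, O1-H1 and H1-O4 are about equally far along, and C7-O4 is further along than H1-O4 at the transition state of the methyl member. For H3 there, at the transition state of the methyl member, C3-H3 and H3-C7 are about equally far along, and H3-C7 is further along than H1-O4 at the transition state of the methyl member.

On the position of the saddle point between the two sides: the transition state is central in both members.

Finally the product side, three separate molecules in both members: the reaction energy in electronic energy at B3LYP-D3/TZVP in the gas phase (between the molecules of the two sides, each as the data set optimised it on its own) for the methyl member, 15.2 kcal/mol, is higher than that for the hydrogen member, 13.4 kcal/mol.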